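Drawn as `c1cc(C2CC2)[n:1][c:6]([N:7]=[N+:8]=[N-:3])c1>>c1cc(C2CC2)[n:1]2[n:3][n:8][n:7][c:6]2c1`, the step starts from a pyridine ring with an azide group on C6, directly beside the ring nitrogen N1; the carbon on the other side of N1 carries a cyclopropyl group. As drawn, from left to right, this step is an azide-tetrazole ring closure. The azide chain runs from C6 through N7 and N8 to the terminal N3, with a formal positive charge on N8 and a formal negative charge on N3. In the reactant N1 bears only its two ring bonds. One new bond is drawn: N1-N3 forms, and the end of the chain closes onto the ring nitrogen. C6-N7 gains double-bond character, and N7-N8 loses some. N8-N3, drawn double in the azide, stands in the product `c1cc(C2CC2)[n:1]2[n:3][n:8][n:7][c:6]2c1` as a bond of the new ring. That ring has five members and shares N1 and C6 with the six-membered ring. N1 now bears a third bond, to N3, and the product is drawn with no formal charges. Geometries from B3LYP-D3(BJ)/def2-SVP; on them electronic energies in the gas phase, barriers from the reactant at its lowest located minimum. At M06-2X/def2-TZVP this step's barrier is 23.1 kcal/mol, at ωB97M-V/def2-TZVP 19.9 kcal/mol: a move by -3.2 kcal/mol. Of its class 430 steps are computed alike: for them that move has a median of -3.4 kcal/mol, and eight of ten lie between -3.6 kcal/mol and -2.9 kcal/mol: this step lies inside that span. On a next step computed alike the M06-2X/def2-TZVP barrier and the class's median together estimate the barrier that ωB97M-V/def2-TZVP would give, allowance 0.5 kcal/mol: eight of ten or more of the counted steps lay inside. With nothing added this step's barrier at M06-2X/def2-TZVP lies 3.2 kcal/mol from the one at ωB97M-V/def2-TZVP; the class's median brings it to 19.7 kcal/mol, which is 0.2 kcal/mol off: within the allowance. This step belongs to the 430 steps counted.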